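Notes to self, groups at the reacting atoms as drawn: `[cH:10]1[cH:8][cH:3][n:5][n:11][cH:6]1.CS[CH:4]=[CH2:7]>>CS[C@@H:4]1[C@H:6]2[CH:10]=[CH:8][C@H:3]([N:5]=[N:11]2)[CH2:7]1`. As drawn, from left to right, this step is a Diels-Alder reaction of an azine with an alkene.

The azine `[cH:10]1[cH:8][cH:3][n:5][n:11][cH:6]1` is a six-membered ring of four carbons and two nitrogens. N5 and N11 are adjacent ring atoms. C3 is bonded to N5 and C6 to N11, and each of these two carbons carries one hydrogen. C3 and C6 stand opposite each other in the ring, with C8 and C10 on one side and the two nitrogens on the other. The alkene `[CH2:7]=[CH:4]SC` has a methylthio group on C4, attached through sulfur, and one hydrogen there too. C7 is a methylene end. The product `CS[C@H:4]1[CH2:7][C@@H:3]2[CH:8]=[CH:10][C@H:6]1[N:11]=[N:5]2` is bicyclic: C3 and C6 are the bridgeheads, linked by three two-atom bridges, namely N5-N11, C10-C8 and C7-C4. Two bonds form, C3-C7 and C6-C4. No bond breaks as drawn. In the product, C4 is bonded to sulfur, C6, C7 and one hydrogen. C7-C4 drops to a single bond. N5-N11 rises to a double bond, and C10-C8 rises to a double bond. C3-N5, N11-C6, C8-C3 and C10-C6 each drop to a single bond.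

One set of geometries, optimised at B3LYP-D3(BJ)/def2-SVP, serves both levels; reaction energies are differences between the separate, relaxed molecules of the two sides; the comparison is of electronic energies in the gas phase. From B3LYP-D3(BJ)/def2-SVP to B3LYP-D3(BJ)/def2-TZVP this step's reaction energy goes from -6.6 kcal/mol to -0.5 kcal/mol; that is a shift of +6.1 kcal/mol. For this class (586 counted steps), the shift has its median at +6.0 kcal/mol; +5.1 kcal/mol to +7.5 kcal/mol holds eight of ten; among those counted, this step lies inside that span. As to a further step of the class, the class's rule gives its reaction energy at B3LYP-D3(BJ)/def2-TZVP as the one at B3LYP-D3(BJ)/def2-SVP plus 6.0 kcal/mol, with a margin of 1.5 kcal/mol, that span's farthest reach from its median; such a margin covers the move from one level to the other and says nothing of the error left at the second. Applied to this step, the rule turns -6.6 kcal/mol into -0.6 kcal/mol (plus 6.0 kcal/mol), against -0.5 kcal/mol at B3LYP-D3(BJ)/def2-TZVP, 0.1 kcal/mol away, inside the margin. This step's reaction energy is better taken from ωB97M-V/def2-TZVP, which on the same geometries gives -10.1 kcal/mol.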